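`COC(=O)C[C:3]1=[CH:1][C@H:6](C)[O:9][C:8](=O)[CH2:7]1`

Methyl group on C6, carbonyl oxygen on C8, methylene link to a methyl ester group on C3: that is what stands on or next to the reacting atoms in `COC(=O)C[C:3]1=[CH:1][C@H:6](C)[O:9][C:8](=O)[CH2:7]1>>COC(=O)C[C:3](/[CH:1]=[CH:6]\C)=[CH2:7].O=[C:8]=[O:9]`. The step drawn here, read from left to right, is a retro-hetero-Diels-Alder loss of carbon dioxide from a 3,6-dihydro-2-pyranone to a diene. On the left there is one molecule, `COC(=O)C[C:3]1=[CH:1][C@H:6](C)[O:9][C:8](=O)[CH2:7]1`, whose ring is six-membered and holds one oxygen. On the right there are two molecules, the diene `[CH2:7]=[C:3](/[CH:1]=[CH:6]\C)CC(=O)OC` and carbon dioxide `O=[C:8]=[O:9]`. Two bonds break: C7-C8, which joined the carbonyl carbon to the ring methylene carbon C7, and C6-O9, which joined the ring oxygen to the methyl-bearing carbon. With both gone, neither molecule on the right has a ring. No new bond links atoms that were apart on the left; the new double bonds lie between atoms already joined. C7-C3 rises to a double bond, C1-C6 rises to a double bond, and C3-C1 drops to a single bond. O9-C8 rises to a double bond, and C8 with its two oxygens is the carbon dioxide. The four carbons of the diene are, in chain order, C7, C3, C1 and C6, with C7 the methylene end and C6 the end with the methyl group. C6 is a stereocentre on the left; on the right it is a double-bond carbon, drawn with its methyl group cis to C3 across C1-C6. Both reaction energies are differences between the separate, relaxed molecules of the two sides, product side less reactant side; in this class one molecule becomes two; energies, geometries and harmonic frequencies alike come from B3LYP-D3(BJ)/def2-SVP, gas phase; each species counts as an ideal gas at 1 atm, 298.15 K. This step's reaction energy: 7.8 kcal/mol in electronic energy, -6.6 kcal/mol in free energy; the correction is -14.4 kcal/mol. One molecule ends as two, so vibration has turned into free motion: the entropy term alone comes to -12.4 kcal/mol; the rest of the correction, -2.0 kcal/mol, is zero-point energy and thermal enthalpy. Class aside, over 8,144 computed steps in which one molecule becomes two, none larger than 24 non-hydrogen atoms, the corrections have their median at -15.1 kcal/mol; -17.1 kcal/mol to -13.3 kcal/mol holds four in five; for a similar step of a class not counted here: take 15.1 kcal/mol off its electronic reaction energy; margin 2.0 kcal/mol. That margin comes from the steps counted, most of which lose a small molecule, and does not hold for every class: many steps that split a molecule take off about 18 kcal/mol. In this class by itself 492 steps are counted: a median correction of -14.5 kcal/mol, with four in five from -15.2 kcal/mol to -13.7 kcal/mol; the step told here stands inside that range. With the class known, take 14.5 kcal/mol off a further step's electronic reaction energy to get the one in free energy, with a margin of 0.8 kcal/mol, that range's farthest reach from its median; the two margins come from how far the corrections scatter; the error of the level itself is in neither. On this step the coarser rule gives -7.3 kcal/mol against -6.6 kcal/mol computed: 0.7 kcal/mol apart, inside the coarser rule's margin of 2.0 kcal/mol. With the class's median instead, 7.8 kcal/mol less 14.5 kcal/mol makes -6.7 kcal/mol, 0.1 kcal/mol away from the computed -6.6 kcal/mol, inside the class's margin of 0.8 kcal/mol; on this step the class's rule is the closer of the two.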